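Which bonds have to be made and broken in `C/[CH:1]=[S+:9]/[O-:3].C[C:5]#[C:6]c1ccoc1>>C[C@@H:1]1[S:9][O:3][C:5](C)=[C:6]1c1ccoc1`? C1-C6 and O3-C5 are the two new bonds. C1-S9 drops to a single bond and C6-C5 drops to a double bond, so no bond breaks outright. S9-O3 is drawn as a single bond on both sides.

What does each molecule bring to this? One, `C/[CH:1]=[S+:9]/[O-:3]`, brings a chain of three atoms. C1 bears one hydrogen and a methyl group and is doubly bonded to S9, which carries a formal positive charge. S9 is singly bonded to O3, which carries a formal negative charge. The other, `C[C:5]#[C:6]c1ccoc1`, brings a triple bond, with a methyl group on C5 and the furan ring on C6.

Which end joins which? The ends of the chain are C1 and O3, and the ends of the triple bond are C5 and C6. As drawn, C1 joins C6, the alkyne carbon that bears the furan ring, and O3 joins C5, the alkyne carbon that bears the methyl group.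

What stands at the end? The product `C[C:5]1=[C:6](c2ccoc2)[C@H:1](C)[S:9][O:3]1` holds a ring of five atoms, read round as C1, S9, O3, C5 and C6. The formal charges on S9 and O3 are gone. The ring's one double bond is C6-C5, still bearing the furan ring and the methyl group. C1 keeps its hydrogen and its methyl group and now carries four different groups, so it is a stereocentre, drawn with one configuration. The furan ring keeps all its bonds as drawn.

What lies between the two ends? The whole change is one step, and at its saddle point the reacting atoms form a ring of five atoms.

How high is the barrier of this step?

No structure was relaxed in a solvent: each number there rests on single points at the gas-phase geometries and is set against the gas phase; energies are electronic, at B3LYP-D3(BJ)/def2-SVP, the barrier counted from the complex of the two partners; 0.5 kcal/mol or less counts as about the same. The calculation gives this step a barrier of 20.9 kcal/mol in the gas phase.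

In the conductor-like model acetonitrile raises the barrier by 1.8 kcal/mol and toluene raises it by 0.9 kcal/mol. In SMD acetonitrile raises the barrier by 1.5 kcal/mol and toluene raises it by 0.6 kcal/mol. The conductor-like model and SMD lie within 0.5 kcal/mol of each other in the barrier, for each solvent.

By charge is meant the IAO charge. The labelled atoms are C1, S9 and O3 of the chain with C5 and C6 of the triple bond, where C1-C6 and O3-C5 form, C1-S9 drops to a single bond and C6-C5 drops to a double bond. The labelled atoms bear 0.34 e less charge, whatever its sign, at the transition state than at the reactant end of the path. Take 100 steps computed alike whose labelled atoms bear over 0.10 e less charge, signs aside, at the transition state: acetonitrile in the conductor-like model lowers the barrier in 30 of them, leaves it about the same in 35 and raises it in 35; this step is among the 35 with the higher barrier; in SMD acetonitrile raises this step's barrier.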